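`Fc1ccccc1[C@@H:2]([CH3:5])[O:7][CH:8]=[O:6]`

Start with the ring of six atoms in which the bonds change: H5, C5, C2, O7, C8 and O6. You can trace them in the 2-fluorophenyl member, drawn here as a reaction: `Fc1ccccc1[C@@H:2]([CH3:5])[O:7][CH:8]=[O:6]>>Fc1ccccc1[CH:2]=[CH2:5].[O:7]=[CH:8][OH:6]`. O6, the carbonyl oxygen, reaches round the ring to H5 on the methyl carbon C5. H5-O6 forms, while H5-C5 and C2-O7 break. Around the rest of the ring, C5-C2 rises to a double bond, O7-C8 rises to a double bond and C8-O6 drops to a single bond.

Now change one thing. Replace the 2-fluorophenyl group on C2 with a carbamoyl group, and you have `[CH3:5][C@@H:2]([O:7][CH:8]=[O:6])C(N)=O`. Where does the new group sit? Directly on a reacting atom: C2 is the carbon at which C2-O7 breaks and C5-C2 gains double-bond character. That leaves you with open questions. What happens to the barrier? What happens at the transition state?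

Take the barrier to begin with. Energies are given in electronic energy at ωB97M-V/def2-TZVP//B3LYP-D3(BJ)/def2-SVP in the gas phase, unless something else is named, and a barrier is counted from the reactant at its lowest located minimum. In the calculation, going from the 2-fluorophenyl member to the carbamoyl member raises the barrier in electronic energy above the reactant at its lowest located minimum at ωB97M-V/def2-TZVP//B3LYP-D3(BJ)/def2-SVP in the gas phase by 3.6 kcal/mol, from 49.6 kcal/mol to 53.2 kcal/mol.

Now look at each transition state in turn. The charges are IAO charges and the bond orders are of Wiberg's kind, in the IAO basis, at B3LYP-D3(BJ)/def2-SVP. Begin with C2-O7, the bond at the carbon carrying the group. How far has it come? C2-O7 is further along than H5-O6 at the transition state of the 2-fluorophenyl member, and at the transition state of the 2-fluorophenyl member, H5-C5 is less advanced than C2-O7. Turn to the other member, and you find that at the transition state of the carbamoyl member, H5-O6 is less advanced than C2-O7.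

What about the two bonds to H5, and the charges on H5, C5 and O7? Set the members side by side: the two members are about the same in the share of its change in bond order that H5-O6 has made, the share of its change in bond order that H5-C5 has made, the share of its change in bond order that C2-O7 has made, the charge on H5, the charge on C5 and the charge on O7, all at the transition state.

So where do you look next? Go to C2 itself, the atom bearing the group: the charge on C2 at the transition state of the carbamoyl member, 0.06 e, is more negative than that at the transition state of the 2-fluorophenyl member, 0.10 e. Then go across the ring to O6, the oxygen receiving H5: the charge on O6 at the transition state of the carbamoyl member, -0.46 e, is more positive than that at the transition state of the 2-fluorophenyl member, -0.49 e.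

Where do the saddle points stand on the path? In the calculation, the transition state is central in both members. And where does the step end? The reaction energy in electronic energy between the separate, relaxed molecules of the two sides at ωB97M-V/def2-TZVP//B3LYP-D3(BJ)/def2-SVP in the gas phase for the 2-fluorophenyl member, 18.3 kcal/mol, and that for the carbamoyl member, 19.2 kcal/mol, are about the same.

What about the barriers at the geometry's own level? The barrier in electronic energy above the reactant at its lowest located minimum at B3LYP-D3(BJ)/def2-SVP in the gas phase for the 2-fluorophenyl member, 43.5 kcal/mol, is lower than that for the carbamoyl member, 48.2 kcal/mol.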